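`N[c:3]1[cH:7]o[cH:8][c:2]1N`

What has to be made and broken at C8-C7, C2-C8, C2-C3 and C3-C7 in the step `N[c:3]1[cH:7]o[cH:8][c:2]1N>>N[C:3]1=[C:2](N)[C@@H:8]2O[C@@H:7]21`?

Steps of two public data sets, computed anew, with the same pattern of forming, breaking and order-changing bonds between the same elements make up its class.

One bond forms, C8-C7, and no bond breaks. The other three bonds, all between carbons, change their bond order. The reactant is a furan: a five-membered ring of one oxygen and four carbons, running from the oxygen through C7, C3, C2 and C8 back to the oxygen. It carries one amino group on C3 and another on C2, the two ring carbons that have no bond to the oxygen. C7 and C8 each bear one hydrogen and are each bonded to the oxygen. Written with localised double bonds, the ring has them at C3-C7 and C2-C8, with a single bond at C2-C3. C7 and C8 are linked through the oxygen on one side and through C3 and C2 on the other, with no bond of their own between them. These two carbons are the ends of the new bond, as C8-C7 closes. C2-C8 drops to a single bond, C3-C7 drops to a single bond, and C2-C3 rises to a double bond. The step has one reactant and one product, and the two are isomers: each hydrogen stays on its carbon, each amino group stays on its carbon, and the oxygen keeps both of its bonds to carbon. The product is a bicycle with two new rings: a four-membered ring of C2, C3, C7 and C8, and a three-membered ring of C7, C8 and the oxygen, and the two rings share C8-C7. C2 and C3 now form an alkene that bears the two amino groups. C7 and C8 each now bear a hydrogen, the oxygen and two ring carbons, and each is a stereocentre as drawn.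

Counted from the minimum at the reactant end of the path: electronic energies, gas phase, geometries from B3LYP-D3(BJ)/def2-SVP throughout.

This step's barrier is 96.1 kcal/mol at M06-2X/def2-TZVP and 94.6 kcal/mol at ωB97M-V/def2-TZVP: it moves by -1.5 kcal/mol.

In its class, 59 steps computed alike, the same change comes to -1.2 kcal/mol in the median and to between -2.1 kcal/mol and -0.6 kcal/mol in eight of ten: this step lies inside that span.

A next step of this class computed alike: its barrier at M06-2X/def2-TZVP plus the class's median, give or take 0.9 kcal/mol, is what to expect at ωB97M-V/def2-TZVP: it held in eight of ten or more of these steps.

On this step itself 96.1 kcal/mol with the median added gives 94.9 kcal/mol, 0.3 kcal/mol from the 94.6 kcal/mol at ωB97M-V/def2-TZVP: within that allowance; with nothing added the two barriers lie 1.5 kcal/mol apart; this step is itself among the 59 steps counted.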